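`CC(C)/[C:4](=[N:9]\C)[N-:6][N+:7]#[C:1]c1ccccc1`

In this step a single new bond has to be made, C1-N9, and none has to be broken, as the reaction drawn with its atom labels sets out: `CC(C)/[C:4](=[N:9]\C)[N-:6][N+:7]#[C:1]c1ccccc1>>CC(C)[c:4]1[n:9](C)[c:1](-c2ccccc2)[n:7][n:6]1`. In the reactant `C/[N:9]=[C:4](/[N-:6][N+:7]#[C:1]c1ccccc1)C(C)C`, C1 carries the phenyl ring and is joined by a triple bond to N7, which bears a formal positive charge. N7 is bonded to N6, which bears a formal negative charge, and N6 is bonded to C4. C4 carries the isopropyl group and is joined by a double bond to N9, and N9 carries the methyl group. The new bond links the carbon at one end of this chain to the nitrogen at the other. The product `CC(C)[c:4]1[n:6][n:7][c:1](-c2ccccc2)[n:9]1C` holds a five-membered ring and carries no formal charges. Walking round that ring one meets C4, N9, C1, N7 and N6, with the isopropyl group on C4, the methyl group on N9 and the phenyl ring on C1. The step drawn here, read from left to right, is a ring closure of an N-imidoyl nitrile imine to a 4H-1,2,4-triazole.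

By bond order is meant the Wiberg bond order in the IAO basis, by charge the IAO charge. N6-C4, drawn single in the reactant, gains double-bond character. C1-N7 is drawn triple in the reactant and C4-N9 double, and both drop in bond order and stand in the aromatic ring of the product. The bond to watch along the path is C1-N9. Here the level is B3LYP-D3(BJ)/def2-SVP in the gas phase, energies are told in electronic energy and a barrier is measured from the minimum at the reactant end of the path, save where something else is named.

Where does the transition state lie? The transition state comes at 15% of the stretch of the path in which the bonds change. The atoms to look at there are C1 and N9. 15% of the way along the stretch of the path in which the bonds change, the electronic energy at B3LYP-D3(BJ)/def2-SVP in the gas phase lies 4.5 kcal/mol above the minimum at the reactant end of the path; C1-N9 measures 2.50 Å (bond order 0.17).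

How high is the barrier? The calculation gives a 4.5 kcal/mol barrier in electronic energy above the minimum at the reactant end of the path at B3LYP-D3(BJ)/def2-SVP in the gas phase, set beside a 3.7 kcal/mol barrier in electronic energy above the minimum at the reactant end of the path at ωB97M-V/def2-TZVP//B3LYP-D3(BJ)/def2-SVP in the gas phase.

How far has the forming bond come at the transition state? Early or late is judged here by the bond order: the forming bond has come 11% of its way at the transition state (early under 40%, late over 60%), which makes it early; the place on the way, in per cent of the stretch, is a second measure. The path runs in one stage.

Where along the stretch does C1-N9 reach the middle of its change? C1-N9 is half changed at 56% of the stretch of the path in which the bonds change.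

The bond to look at next is again C1-N9. 100% of the way along the stretch of the path in which the bonds change, the electronic energy at B3LYP-D3(BJ)/def2-SVP in the gas phase lies 39.8 kcal/mol below the minimum at the reactant end of the path; C1-N9 measures 1.48 Å (bond order 1.12). From the point at 100% of that stretch the energy has 15.2 kcal/mol yet to fall to the minimum at the product end of the path. For the reaction the calculation finds a -55.0 kcal/mol reaction energy in electronic energy between the minima at the two ends of the path at B3LYP-D3(BJ)/def2-SVP in the gas phase. B3LYP-D3(BJ)/def2-SVP puts this step's reaction energy too high: on the same geometries ωB97M-V/def2-TZVP gives -64.1 kcal/mol.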